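`O=[N+]([O-])c1ccc([C:7]#[N+:3][CH2-:4])cc1.c1coc([C:1]#[CH:5])c1`

The ring of atoms in which the bonds change is the ring of the reacting atoms at the saddle point: five atoms, C7, N3, C4, C1 and C5, drawn from the two molecules of this reaction, `O=[N+]([O-])c1ccc([C:7]#[N+:3][CH2-:4])cc1.c1coc([C:1]#[CH:5])c1>>O=[N+]([O-])c1ccc([C:7]2=[N:3][CH2:4][C:1](c3ccco3)=[CH:5]2)cc1`. As drawn, from left to right, this step is a 1,3-dipolar cycloaddition of a nitrile ylide to an alkyne.

Which atoms does the nitrile ylide bring? In `O=[N+]([O-])c1ccc([C:7]#[N+:3][CH2-:4])cc1` the reacting chain is C7, N3 and C4. C7 is joined to N3 by a triple bond, N3 carries the formal positive charge, and C4 is a methylene end with the formal negative charge. C7 also carries a benzene ring, and that ring has a nitro group para to C7. C4 carries two hydrogens.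

Which atoms does the alkyne bring? In `c1coc([C:1]#[CH:5])c1` the reacting atoms are C1 and C5, joined by a triple bond. C5 is the terminal carbon and bears one hydrogen. C1 bears a furan ring, attached through the ring carbon next to the furan oxygen.

Which bonds are new? Two bonds form, C7-C5 and C4-C1. C7, the carbon with the benzene ring, bonds to C5, the carbon with the hydrogen. C4, the methylene end, bonds to C1, the carbon with the furan ring.

What stands around each new bond? Around C7-C5 stand the benzene ring on C7 and the hydrogen on C5. Around C4-C1 stand the two hydrogens on C4 and the furan ring on C1.

What becomes of the bonds already there? No bond breaks. C7-N3 is drawn triple in the ylide and double in the product, and C5-C1 is drawn triple in the alkyne and double in the product.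

What does the product look like? In `O=[N+]([O-])c1ccc([C:7]2=[N:3][CH2:4][C:1](c3ccco3)=[CH:5]2)cc1` a ring runs through all the reacting atoms: C7 is double-bonded to N3, N3 singly bonded to C4, C4 singly bonded to C1, C1 double-bonded to C5, and C5 singly bonded to C7. The formal charges on N3 and C4 are gone, and the nitro group keeps its own drawn charges. C7 still bears the benzene ring with its nitro group, C1 the furan ring and C5 its hydrogen, and C4 is a methylene group between N3 and C1.

Energies are electronic, at B3LYP-D3(BJ)/def2-SVP in the gas phase, counted from the complex of the two partners; how far a bond has come means the share made of its change in Wiberg bond order between the path's two ends. The step has a barrier of 9.1 kcal/mol and a reaction energy of -91.5 kcal/mol. The saddle point has C7-C5 at 2.37 Å (bond order 0.21) and C4-C1 at 2.63 Å (bond order 0.16).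

There the two forming bonds have come 17% of their way on the mean; in its class, 69 steps computed alike, the median is 17% and eight of ten lie between 15% and 20%: this step lies inside that span. Halved at the median of their reaction energies, -89.7 kcal/mol, these steps show a median of 16% at the saddle points of the more downhill half and of 19% in the other half: in this class the bonds have come less far at the saddle points of the more downhill steps; this step is of the more downhill half. Three classes computed alike, in the order of their median reaction energies, each with that median and with the median of how far the bonds have come at its saddle points: this step's class, 69 steps: -89.7 kcal/mol, 17%; a [3,3]-sigmatropic rearrangement of an allylic cyanate or thiocyanate to an isocyanate or isothiocyanate, 165 steps: -29.7 kcal/mol, 38%; a loss of dihydrogen from a five-membered ring (a 1,4-elimination across the ring), 160 steps: +9.0 kcal/mol, 46%. On a next step of this step's class allow for 3 points to either side of the class's median: eight of ten or more of its steps lie within that; less far the more downhill that next step is.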